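Take the step as drawn: `FC(F)[C:4]#[N+:8][S-:2].C/[N:5]=[CH:1]/CC(F)F>>C[N:5]1[S:2][N:8]=[C:4](C(F)F)[C@H:1]1CC(F)F`. What sits at the reacting atoms? In the left-hand molecule, C4 carries a difluoromethyl group and is triply bonded to N8; N8 bears a formal positive charge, and S2, the terminal atom, bears a formal negative charge. In the other molecule, N5 and C1 share a double bond. N5 carries a methyl group, and C1 carries one hydrogen and a methylene group that leads on to a difluoromethyl end. The step drawn here, read from left to right, is a 1,3-dipolar cycloaddition of a nitrile sulfide to an imine. This way round is one of two ways in which these two partners could add; calculation alone does not settle which way such partners take in an experiment. Now look at the right-hand side. What is the product? It is a neutral five-membered ring of two carbons, two nitrogens and one sulfur. Which bonds are new? C4-C1 forms between the two carbons you have just met, and S2-N5 forms between the terminal sulfur and the imine nitrogen. Does any pair of atoms come apart? None does. C4-N8 drops to a double bond, and C1-N5 drops to a single bond. The formal charges on N8 and S2 are gone from the drawing. C1 is now a stereocentre, bonded to hydrogen, N5, C4 and its side chain, and the product is drawn as one configuration there. One set of geometries, optimised at B3LYP-D3(BJ)/def2-SVP, serves both levels; a reaction energy is the difference between the separate, relaxed molecules of the two sides; all energies are electronic energies in the gas phase. This step's reaction energy reads -42.3 kcal/mol at M06-2X/def2-TZVP and -47.6 kcal/mol at ωB97M-V/def2-TZVP; that is a shift of -5.3 kcal/mol. Among the 69 steps counted for this class, the shift has a median of -4.5 kcal/mol, eight of ten from -5.3 kcal/mol to -3.7 kcal/mol; this step is not among those counted; it lies at the lower end of that span. As to a further step of the class, take 4.5 kcal/mol off its reaction energy at M06-2X/def2-TZVP to estimate the one at ωB97M-V/def2-TZVP; 0.8 kcal/mol is the margin, that span's farthest reach from its median; what the margin covers is the shift's spread among the counted steps, not the error of either level. For this step the rule yields -42.3 kcal/mol less 4.5 kcal/mol, that is -46.8 kcal/mol, where ωB97M-V/def2-TZVP gives -47.6 kcal/mol; the difference, 0.8 kcal/mol, is inside the margin.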